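`[CH2:2]=[N+:6]=[N-:8].C[C:4]#[C:3]CC#N`

How much of the climb in this cycloaddition depends on the group on C3, and which other quantity moves with that climb from member to member? Begin with one member as drawn: `[CH2:2]=[N+:6]=[N-:8].C[C:4]#[C:3]CC#N>>C[C:4]1=[C:3](CC#N)[CH2:2][N:6]=[N:8]1`.

What do all four share? The partner `[CH2:2]=[N+:6]=[N-:8]` brings its carbon C2 and its terminal nitrogen N8 to the triple bond of the second partner. Two bonds form, C2-C3 and N8-C4. C2-N6 drops to a single bond, and C3-C4, drawn triple in the reactant, is drawn double in the product. At the transition state the reacting atoms C2, N6, N8, C4 and C3 form a ring of five atoms.

What differs? The group on C3 does, and C4 bears a methyl group throughout. In the cyanomethyl member, `C[C:4]#[C:3]CC#N`, a methylene carbon stands between C3 and the cyano group. The other three have a benzene ring bonded directly to C3. The 4-(methoxycarbonyl)phenyl member, `C[C:4]#[C:3]c1ccc(C(=O)OC)cc1`, has its ester group para to C3. The 3-cyanophenyl member, `C[C:4]#[C:3]c1cccc(C#N)c1`, has its cyano group meta to C3. The 4-acetylphenyl member, `C[C:4]#[C:3]c1ccc(C(C)=O)cc1`, has its acetyl group para to C3. As drawn, then, one member has a saturated carbon on C3 and three have a ring carbon there. Among those three, two carry a carbonyl group in the para place and one carries a cyano group in the meta place.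

The first thing to establish is the height of each climb. Energies are given in electronic energy at ωB97M-V/def2-TZVP//B3LYP-D3(BJ)/def2-SVP in the gas phase and a barrier is counted from the complex of the two partners, unless something else is named. In rising order of the barrier in electronic energy above the complex of the two partners at ωB97M-V/def2-TZVP//B3LYP-D3(BJ)/def2-SVP in the gas phase: the cyanomethyl member, 20.9 kcal/mol; the 3-cyanophenyl member, 22.0 kcal/mol, and the 4-(methoxycarbonyl)phenyl member, 22.0 kcal/mol, and the 4-acetylphenyl member, 22.1 kcal/mol, about the same.

How wide is the spread? It comes to a range of 1.2 kcal/mol between the lowest and the highest value of the barrier in electronic energy above the complex of the two partners at ωB97M-V/def2-TZVP//B3LYP-D3(BJ)/def2-SVP in the gas phase in the series. A second figure for it is a range of 1.8 kcal/mol between the lowest and the highest value of the barrier in electronic energy above the complex of the two partners at B3LYP-D3(BJ)/def2-SVP in the gas phase in the series.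

Does the reaction energy change from member to member along with the barrier? In rising order of the reaction energy in electronic energy between the minima at the two ends of the path at ωB97M-V/def2-TZVP//B3LYP-D3(BJ)/def2-SVP in the gas phase: the cyanomethyl member, -53.1 kcal/mol; the 4-(methoxycarbonyl)phenyl member, -51.9 kcal/mol, and the 4-acetylphenyl member, -51.9 kcal/mol, and the 3-cyanophenyl member, -51.6 kcal/mol, about the same.

What about the geometry of the saddle point, starting with the new bond at N8? In rising order of the length of N8-C4 at the transition state: the 4-(methoxycarbonyl)phenyl member, 2.28 Å, and the 4-acetylphenyl member, 2.28 Å, and the 3-cyanophenyl member, 2.30 Å, about the same; the cyanomethyl member, 2.35 Å.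

And the other new bond? The optimised structure has C2-C3 measuring 2.24 Å at the transition state of the cyanomethyl member. The three members with a ring on C3 show C2-C3 measuring 2.25 Å at the transition state of the 4-(methoxycarbonyl)phenyl member, C2-C3 measuring 2.25 Å at the transition state of the 3-cyanophenyl member and C2-C3 measuring 2.25 Å at the transition state of the 4-acetylphenyl member.

Two questions remain, and both need their terms defined: the charges are IAO charges and the bond orders are of Wiberg's kind, in the IAO basis, at B3LYP-D3(BJ)/def2-SVP.

Where on the path do these saddle points lie? The transition state is early in all four members.

What does the methylene carbon carry there? The calculation finds a charge of -0.30 e on C2 at the transition state of the cyanomethyl member. Beside it stand a charge of -0.28 e on C2 at the transition state of the 4-(methoxycarbonyl)phenyl member, a charge of -0.28 e on C2 at the transition state of the 3-cyanophenyl member and a charge of -0.28 e on C2 at the transition state of the 4-acetylphenyl member.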